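`C[CH3:2].N=[C:1]=[N+:3]=[CH-:9]`

Two bonds have to be made and one has to be given up. C2-C9 forms between a carbon of ethane and the terminal carbon of the other molecule. C1-H2 forms at the central carbon of that partner. C2-H2 breaks, and H2 leaves ethane in the same step. The whole change reads `C[CH3:2].N=[C:1]=[N+:3]=[CH-:9]>>[H]/N=[CH:1]\[N:3]=[CH:9]/[CH2:2]C`. Ethane, `C[CH3:2]`, meets `[CH-:9]=[N+:3]=[C:1]=N`, a chain of four heavy atoms that is drawn with a negative formal charge on C9 and a positive one on N3. The product `[H]/N=[CH:1]\[N:3]=[CH:9]/[CH2:2]C` is an open chain in which C1 carries the former H2 and C9 carries the ethyl group.

What has to be known before any height is quoted? Where the structures come from, and what the height is counted from. The saddle point and the minima on both sides were optimised at B3LYP-D3(BJ)/def2-SVP, and every other level named below is a single point on those structures. As for the convention, energies are given in electronic energy at B3LYP-D3(BJ)/def2-SVP in the gas phase, unless something else is named, and a barrier is counted from the separated molecules.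

How much of the number belongs to the level that is named with it? A sceptic asks for the shifts, and only then for the heights. What does the dispersion term do here? In the calculation, at B3LYP-D3(BJ)/def2-SVP, in electronic energy, the D3(BJ) dispersion term lowers the barrier, counted from the separated molecules, by 4.1 kcal/mol. And what does a different level do to the same step? Here the computed answer is that in electronic energy in the gas phase, the change from B3LYP-D3(BJ)/def2-SVP to M06-2X/def2-TZVP//B3LYP-D3(BJ)/def2-SVP raises the barrier, counted from the separated molecules, by 5.9 kcal/mol.

How high, then, is the barrier at each of the three levels? Computed for this one saddle point, the barrier in electronic energy above the separated molecules in the gas phase, always with the saddle point and the minima on both sides as optimised at B3LYP-D3(BJ)/def2-SVP, comes to 26.8 kcal/mol at B3LYP-D3(BJ)/def2-SVP, 30.9 kcal/mol at B3LYP/def2-SVP and 32.7 kcal/mol at M06-2X/def2-TZVP.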